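The bonds to make and break in `CCC[CH2:6][OH:7].Fc1ccccc1[N:4]=[CH2:9]>>CCC[CH:6]=[O:7].Fc1ccccc1[NH:4][CH3:9]` are H6-C9 and H7-N4, new on the product side, and H6-C6 and O7-H7, gone from it.

As drawn, from left to right, this step is an uncatalysed transfer of two hydrogens from an alcohol to an imine.

What are the two molecules on the left? One is straight-chain butanol, `CCC[CH2:6][OH:7]`. Its end carbon C6 bears a propyl chain, the oxygen O7 with its hydrogen H7, the hydrogen H6 and one further hydrogen. The other is the imine `[CH2:9]=[N:4]c1ccccc1F`. Its N4 is joined to a benzene ring and, by a double bond, to C9, a methylene end with two hydrogens. N4 bears no hydrogen here, and the ring carbon next to the one bearing N4 carries a fluorine.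

Where do the two hydrogens end up? H6 passes from C6 to C9, and H7 passes from O7 to N4.

What stands on the right? C6-O7 rises to a double bond, which gives butanal, `CCC[CH:6]=[O:7]`, an aldehyde whose C6 has one hydrogen. C9-N4 drops to a single bond, which gives the amine `[CH3:9][NH:4]c1ccccc1F`. There N4 bears the former H7, the fluorinated ring and a methyl group, made up of C9, its two hydrogens and H6.

All energies are electronic energies in the gas phase; the two levels differ in how the energy is computed, not in the structures: the geometries are those of B3LYP-D3(BJ)/def2-SVP; by reaction energy is meant the difference between the separate, relaxed molecules of the two sides.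

From M06-2X/def2-TZVP to ωB97M-V/def2-TZVP this step's reaction energy goes from -13.7 kcal/mol to -14.6 kcal/mol, a shift of -0.9 kcal/mol.

For this class (188 counted steps), the shift has a median of -1.2 kcal/mol, eight of ten from -1.6 kcal/mol to -0.9 kcal/mol; not among those counted, this step lies at the upper end of that span.

For a further step of this class, the class's rule gives that step's reaction energy at ωB97M-V/def2-TZVP as the one at M06-2X/def2-TZVP less 1.2 kcal/mol; 0.4 kcal/mol is the margin (how far that span reaches from its median); what the margin covers is the shift's spread among the counted steps, not the error of either level.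

For this step the rule yields -13.7 kcal/mol less 1.2 kcal/mol, that is -14.9 kcal/mol; the calculation at ωB97M-V/def2-TZVP has -14.6 kcal/mol, 0.3 kcal/mol away, inside the margin; taken over unchanged, the value at M06-2X/def2-TZVP would lie 0.9 kcal/mol from the one at ωB97M-V/def2-TZVP.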